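The bonds to be made and broken, named by their atom labels, are read from the reaction as drawn: `CN(C)C(=O)c1ccc[c:9](-[c:8]2[n:3][o:6][c:1](=O)[o:2]2)c1>>CN(C)C(=O)c1ccc[c:9]([N:3]=[C:8]=[O:2])c1.O=[C:1]=[O:6]`. As drawn, from left to right, this step is a loss of carbon dioxide from a dioxazolone to an isocyanate (the Lossen type). One bond has to form, C9-N3, and three have to break: C9-C8, N3-O6 and C1-O2. The reactant is a benzene ring with two substituents in a meta relationship: a dimethylamide group and, on C9, a five-membered ring. That five-membered ring runs C8, N3, O6, C1, O2 and back to C8, with two carbons, two oxygens and one nitrogen, and none of its atoms bears a hydrogen. C8 is the ring atom joined to C9, and its other two neighbours are N3 and O2. N3 is bonded to C8 and O6. O6 links N3 to C1, O2 links C1 to C8, and C1 also carries a carbonyl oxygen outside the ring. C9 is a carbon of the benzene ring, flanked by two ring carbons that each bear a hydrogen. One further ring carbon separates C9 from the carbon that bears the dimethylamide group, and the bonds of that group stay as drawn. One molecule gives two, and the atoms of the five-membered ring are shared between them. C1 departs with O6 and the carbonyl oxygen as carbon dioxide, in which O6-C1 rises to a double bond. In the isocyanate, C8-O2 rises to a double bond, N3 bears the benzene ring through C9, and C8 has N3 and O2 as its two neighbours. Electronic energies in the gas phase, barriers from the reactant at its lowest located minimum; both levels on geometries from B3LYP-D3(BJ)/def2-SVP. -4.7 kcal/mol: by so much this step's barrier moves from M06-2X/def2-TZVP, 49.6 kcal/mol, to ωB97M-V/def2-TZVP, 44.9 kcal/mol. Its class, 132 steps computed alike, has a median of -4.2 kcal/mol for that change, with eight of ten from -4.8 kcal/mol to -3.6 kcal/mol: this step lies inside that span. The barrier at M06-2X/def2-TZVP with the class's median added came within 0.6 kcal/mol of the barrier at ωB97M-V/def2-TZVP in eight of ten or more of these steps: allow for as much on a next step of the class. For this step too the sum came within the allowance: 45.4 kcal/mol, 0.5 kcal/mol from its barrier at ωB97M-V/def2-TZVP.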